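What happens to this chlorinated four-membered ring ketone when it opens, and how high is the barrier?

Let's begin with the drawing, `C[C:6]1=[C:1](C)[C@@H:8](Cl)[C:9]1=O>>C[C:6](/[C:1](C)=[CH:8]/Cl)=[C:9]=O`. The left side holds a ring of four carbons. C9 carries the carbonyl oxygen. Its neighbour C8 carries a chlorine and a hydrogen. C1 and C6 each carry a methyl group, and the ring's one carbon-carbon double bond joins them. C9 is bonded to C6 and C8, and C8 is bonded to C1, so the ring closes through these four atoms.

Now read the right side atom by atom. The carbons form an open chain that runs from C9 through C6 and C1 to C8, and the two ends of that chain share no bond. So the ring has opened at the bond between the carbonyl carbon and the chlorine-bearing carbon: C9-C8 breaks. C9 now has two neighbours, the oxygen and C6, and it is double-bonded to both, which makes it a ketene carbon. For this, C9-C6 rises to a double bond. The double bond of the ring has also moved along the chain: C6-C1 drops to a single bond, and C1-C8 rises to a double bond. C8 keeps its chlorine and its hydrogen, with C1 as its sole carbon neighbour. Each methyl group stays on its carbon, and no atom leaves, so the product is an isomer of the reactant: a vinyl ketene with chlorine on the end of its vinyl group. One bond breaks, none forms, and three bonds change order in this single step.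

So how high does the saddle point between these two structures stand?

No structure was relaxed in a solvent: each number there rests on single points at the gas-phase geometries and is set against the gas phase; energies are electronic, at B3LYP-D3(BJ)/def2-SVP, the barrier counted from the minimum at the reactant end of the path; 0.5 kcal/mol or less counts as about the same. The calculation gives this ring opening a barrier of 25.4 kcal/mol in the gas phase. Acetonitrile raises the barrier by 1.9 kcal/mol in the conductor-like model and raises it by 2.4 kcal/mol in SMD. Toluene raises the barrier by 1.0 kcal/mol in the conductor-like model and raises it by 1.6 kcal/mol in SMD. Of the two solvents in the conductor-like model, acetonitrile gives the higher barrier, by 0.9 kcal/mol. By charge is meant the IAO charge. The labelled atoms are C1, C6, C8 and C9, the carbons of the drawn ring: C9-C8 breaks, C9-C6 rises to a double bond, C1-C8 rises to a double bond, and C6-C1 drops to a single bond. Signs aside, the labelled atoms bear 0.20 e more charge at the transition state than at the reactant end of the path. Take 100 steps computed alike whose labelled atoms bear over 0.10 e more charge, signs aside, at the transition state: acetonitrile in the conductor-like model lowers the barrier in 64 of them, leaves it about the same in 20 and raises it in 16; this step is among the 16 with the higher barrier; in SMD acetonitrile raises this step's barrier.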